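`C=CC[N+:7](=[CH2:9])[O-:6].Cl[C:5]#[CH:3]>>C=CC[N:7]1[CH2:9][C:5](Cl)=[CH:3][O:6]1`

`C=CC[N+:7](=[CH2:9])[O-:6].C[C:5]#[CH:3]>>C=CC[N:7]1[CH2:9][C:5](C)=[CH:3][O:6]1`

The pair shown is made of two reactions of a single class: from left to right as drawn, a 1,3-dipolar cycloaddition of a nitrone to an alkyne each time.

The chloro member and the methyl member have the same nitrone on the left-hand side: N7 carries a positive charge and is double-bonded to the methylene carbon C9 and single-bonded to O6, which carries a negative charge. The second molecule on that side is a terminal alkyne, with a triple bond between C5 and C3 and a hydrogen on C3. The right-hand side of each reaction holds one neutral molecule with a five-membered ring of N7, C9, C5, C3 and O6. Two bonds are new there: C9-C5 forms and O6-C3 forms. C9-N7 drops to a single bond, and C5-C3 drops to a double bond. The one group that is changed sits on C5: a chlorine atom in the chloro member, a methyl group in the methyl member. C5 is an atom whose bonds change, and the group stands directly on it on each side, on an alkyne carbon on the left and a ring carbon on the right.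

One definition serves both members: right-hand side less left-hand side, taken between the separate, relaxed molecules of the two sides; a difference of 1.0 kcal/mol or less is too close to call; above that, the lower reaction energy is the more negative or less positive one; reactants and products keep their gas-phase structures, and the solvent model is applied to these in a single-point calculation; the level B3LYP-D3(BJ)/def2-SVP and electronic energy are common to the four reaction energies. The chloro member's reaction energy in the gas phase amounts to -55.2 kcal/mol, the methyl member's to -49.0 kcal/mol; the two differ by 6.2 kcal/mol, with the chloro member the lower. Taken in a conductor-like polarizable continuum model of toluene, the reaction energy is -52.8 kcal/mol in the chloro member's case and -46.2 kcal/mol in the methyl member's, so that the chloro member lies 6.6 kcal/mol lower. On paper, the methyl member's reaction forwards and the chloro member's backwards add up to an exchange, whose energy is the methyl member's reaction energy less the chloro member's. The shifts from the gas phase to the conductor-like model of toluene are +2.4 kcal/mol (the chloro member) and +2.8 kcal/mol (the methyl member); the difference between the two changes by 0.4 kcal/mol, from +6.2 kcal/mol to +6.6 kcal/mol. The count for this class covers 301 pairs built from 307 reactions: 0.2 kcal/mol is the median size of a difference's change, 2.9 kcal/mol that of a reaction energy's shift; in eight pairs out of ten the change is 0.5 kcal/mol or less; ranking is possible in the gas phase for 193 pairs: in the conductor-like model of toluene the ranking comes out the same in 183, opposite in none, too close to call in 10; that count includes this pair. For one more pair from the class, take the difference as it stands in the gas phase and use that value in the conductor-like model of toluene: eight pairs out of ten stay within 0.5 kcal/mol; of the 193 ranked pairs the ranking survives in 183; for a single reaction energy the median shift is 2.9 kcal/mol, two times the difference's 0.2 kcal/mol or more; the 0.5 kcal/mol reflects how the differences scatter, not how accurate the continuum model is. This pair's own difference changes by 0.4 kcal/mol between the two settings, within the rule's 0.5 kcal/mol; the ranking is the same both times: the chloro member lies lower in the gas phase and in the conductor-like model of toluene.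

How often such an estimate holds was counted on some computed cases of the class; for further cases it may hold less often.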